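In `[CH2:4]=[CH:1][CH2:2][O:7][c:3]1cc[cH:5][c:11](-c2ccc(Br)cc2)[cH:8]1` the ring carbon C3 carries the ether oxygen O7, and O7 carries an allyl group through its methylene end C2, which continues to C1 and the terminal carbon C4. The neighbouring ring position C8 bears a hydrogen and lies between C3 and C11, and C11 carries the bromophenyl group. In the product `[CH2:2]=[CH:1][CH2:4][C@@H:8]1[C:3](=[O:7])C=C[CH:5]=[C:11]1c1ccc(Br)cc1` the allyl group stands on C8 through C4, and C3 has become a carbonyl carbon. C8-C4 forms and O7-C2 breaks. C3-O7 rises to a double bond and C8-C3 drops to a single bond. C2-C1 rises to a double bond, and C1-C4 drops to a single bond. In the ring, C5-C11 rises to a double bond and C11-C8 drops to a single bond. The transition state is a chair, with C4, C1, C2, O7, C3 and C8 forming its six-membered ring.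

From the structures one would expect a Claisen rearrangement, with both bonds changing in one pericyclic event. The forecaster reasoned that no intermediate would lie on the path. It also reasoned that C8 would be a poor nucleophile until O7-C2 had loosened. It expected a stretched O7-C2 beside a still long C8-C4. Bond breaking should therefore run ahead of bond formation. The forecaster expected the product to lie close in energy to the reactant or slightly above it. A transition state near the middle of the path should go with that. The forecaster argued that the bromophenyl group beside C8 would stand in the way of the incoming C4. It reasoned that this mildly withdrawing group would do little to stabilize a partially positive allyl fragment. Both effects should raise the barrier somewhat above that of an allyl phenyl ether lacking the group.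

Energies are given in electronic energy at B3LYP-D3(BJ)/def2-SVP in the gas phase, unless something else is named, and a barrier is counted from the minimum at the reactant end of the path. Throughout, bond orders are Wiberg bond orders in the IAO basis and charges are IAO charges. The two bonds to watch along the path are C8-C4 and O7-C2. 2% into the stretch of the path in which the bonds change, the electronic energy at B3LYP-D3(BJ)/def2-SVP in the gas phase stands at 12.2 kcal/mol above the minimum at the reactant end of the path; C8-C4 is 2.61 Å long (bond order 0.04), O7-C2 is 1.48 Å long (0.88).

Where along this stretch does the transition state lie? The transition state lies at 54% of the stretch of the path in which the bonds change. The blind forecast that the transition state would be central holds: judged by how far the bond changes have come, the transition state is central. The climb to this transition state comes out as a 32.8 kcal/mol barrier in electronic energy above the minimum at the reactant end of the path at B3LYP-D3(BJ)/def2-SVP in the gas phase. Next to it stands a 38.8 kcal/mol barrier in electronic energy above the minimum at the reactant end of the path at ωB97M-V/def2-TZVP//B3LYP-D3(BJ)/def2-SVP in the gas phase. The blind forecast of 32.0 kcal/mol for the barrier in electronic energy above the minimum at the reactant end of the path at B3LYP-D3(BJ)/def2-SVP in the gas phase came out 0.8 kcal/mol too low, which counts as a hit.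

Do the two bonds change together or one after the other? O7-C2 reaches half of its change at 40% of the stretch of the path in which the bonds change, and C8-C4 reaches half of its change at 61% of that stretch. O7-C2 is further along than C8-C4 at the transition state. On the sequence of the two bonds, the blind forecast that O7-C2 would change before C8-C4 along the path holds: along the path C8-C4 lags behind O7-C2.

The same two distances are worth one further look toward the product end. 96% into the stretch of the path in which the bonds change, the electronic energy at B3LYP-D3(BJ)/def2-SVP in the gas phase stands at 18.6 kcal/mol above the minimum at the reactant end of the path; C8-C4 is 1.67 Å long (bond order 0.85), O7-C2 is 2.47 Å long (0.05). The shape of the profile: the blind forecast that the path would run in one stage holds: the path has a single stage.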